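`C[C:3]1=[CH:8][CH2:4][CH:11]=[C:1](c2cccc(Cl)c2)[CH2:6]1`

One change only: the group on C1 is 3-chlorophenyl in `C[C:3]1=[CH:8][CH2:4][CH:11]=[C:1](c2cccc(Cl)c2)[CH2:6]1` and trimethylsiloxy in `C[C:3]1=[CH:8][CH2:4][CH:11]=[C:1](O[Si](C)(C)C)[CH2:6]1`. Both molecules are built on a six-membered carbon ring. Apart from that group they are identical: double bonds C1-C11 and C3-C8, a methyl group on C3, and methylene carbons at C4 and C6, three bonds apart whichever way round the ring you count.

The step, written out for the 3-chlorophenyl member: `C[C:3]1=[CH:8][CH2:4][CH:11]=[C:1](c2cccc(Cl)c2)[CH2:6]1>>C[c:3]1[cH:8][cH:4][cH:11][c:1](-c2cccc(Cl)c2)[cH:6]1.[H][H]`. H4-C4 breaks, C6-H6 breaks and H4-H6 forms, all in the same step, and the ring ends up as a benzene ring.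

Where does the varied group sit relative to all this? C1 gains no atom and loses none. It is bonded directly to C6, which gives up H6, so the group stands next to a reacting atom. C4, which gives up H4, is two bonds away from C1, through C11.

Open questions for the notes. How far apart are the two barriers? Does the bond next to the group, C6-H6, get further at the saddle point than the remote one, H4-C4, in either member? Where does the saddle point stand on the path, and how do the two ends of the step compare?

Barriers come before anything else. Energies are given in electronic energy at ωB97M-V/def2-TZVP//B3LYP-D3(BJ)/def2-SVP in the gas phase, unless something else is named, and a barrier is counted from the minimum at the reactant end of the path. For this pair, going from the trimethylsiloxy member to the 3-chlorophenyl member lowers the barrier in electronic energy above the minimum at the reactant end of the path at ωB97M-V/def2-TZVP//B3LYP-D3(BJ)/def2-SVP in the gas phase by 2.6 kcal/mol, from 52.7 kcal/mol to 50.1 kcal/mol.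

Now the saddle points, bond by bond: C6-H6 on the atom beside C1, then H4-C4, then the new H4-H6. Bond orders are Wiberg bond orders in the IAO basis, at B3LYP-D3(BJ)/def2-SVP. The two members are about the same in the mean share of their change in bond order that the three forming and breaking bonds have made, the share of its change in bond order that H4-H6 has made, the share of its change in bond order that H4-C4 has made, the share of its change in bond order that C6-H6 has made and the synchronicity, all at the transition state.

Which of the two breaking bonds has come further in the 3-chlorophenyl member? At the transition state of the 3-chlorophenyl member, H4-C4 and C6-H6 are about equally far along. And in the trimethylsiloxy member? At the transition state of the trimethylsiloxy member, H4-C4 and C6-H6 are about equally far along.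

Where does the saddle point stand between the two ends of the path? The transition state is central in both members.

Then the far end of the step, with the benzene ring built and H4-H6 formed. The reaction energy in electronic energy between the minima at the two ends of the path at ωB97M-V/def2-TZVP//B3LYP-D3(BJ)/def2-SVP in the gas phase for the trimethylsiloxy member, 2.1 kcal/mol, is higher than that for the 3-chlorophenyl member, 0.7 kcal/mol.

One more look at the barriers, this time from the method used for the geometries. The 3-chlorophenyl member has a barrier for the 3-chlorophenyl member of 46.5 kcal/mol in electronic energy above the minimum at the reactant end of the path at B3LYP-D3(BJ)/def2-SVP in the gas phase. The trimethylsiloxy member has a barrier for the trimethylsiloxy member of 48.7 kcal/mol in electronic energy above the minimum at the reactant end of the path at B3LYP-D3(BJ)/def2-SVP in the gas phase.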